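Which bonds change in this step, and what margin do I keep on its barrier?

Read the groups at the reacting atoms from the drawing: `COC[N+:1](=[CH2:8])[B-:4](F)(F)[CH2:3]/[CH:2]=[CH:7]/C>>COC[N:1]([CH2:8][C@H:7](C)[CH:2]=[CH2:3])[B:4](F)F`. As drawn, from left to right, this step is a transfer of the allyl group from boron to the imine carbon within the adduct of an allylborane with an imine, over a ring of six, giving an aminoborane.

In the reactant, N1 carries a methoxymethyl group and a positive formal charge. It is joined by a double bond to the methylene carbon C8 and by a single bond to B4. B4 carries two fluorines, a negative formal charge and the methylene carbon C3. C3 is bonded to C2, which is joined by a trans double bond to C7, and C7 bears a methyl group and a hydrogen.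

Between reactant and product, C7-C8 forms and C3-B4 breaks. C2-C3 rises to a double bond, C7-C2 drops to a single bond, and N1-C8 drops to a single bond. In the product, neither N1 nor B4 bears a formal charge, and C7 is a stereocentre carrying the methyl group, a hydrogen, C8 and the vinyl group made of C2 and C3.

Each barrier stands above the reactant at its lowest located minimum; the structures are the gas-phase ones throughout, and a solvent model is laid on them in single-point calculations; every barrier here is an electronic energy at B3LYP-D3(BJ)/def2-SVP. The path computed for this step runs through the boat saddle point. This step has a barrier of 9.6 kcal/mol in the gas phase and one of 11.2 kcal/mol in a conductor-like polarizable continuum model of toluene: the change of medium shifts the barrier by +1.6 kcal/mol. Among the steps counted for the class, 81 in all, the shifts centre on a median of +1.2 kcal/mol, with eight of ten inside +0.5 kcal/mol to +1.8 kcal/mol; this step belongs to those counted and lies within that span. With a further step of the class in view, its barrier in the gas phase plus 1.2 kcal/mol stands for the one in the conductor-like model of toluene, in most cases within 0.7 kcal/mol, the span's greatest distance from the median; such a margin leaves the continuum model's own error aside; with 0.7 kcal/mol of margin on 1.2 kcal/mol, eight cases of ten share the sign of the shift, while its size runs from +0.5 kcal/mol to +1.8 kcal/mol. For the step at hand, 9.6 kcal/mol plus 1.2 kcal/mol gives 10.8 kcal/mol; computed in the conductor-like model of toluene, the barrier is 11.2 kcal/mol, a distance of 0.4 kcal/mol, inside the margin; had nothing been added, 1.6 kcal/mol would lie between the two.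

How often such an estimate holds was counted on some computed cases of the class; for further cases it may hold less often.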